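Let us begin with what the forecaster could see: the structures, the bonds that change, the level and the medium. It saw no number from the calculation. We write the step on the board as `C1C(n2c3c(n[c:8]2[O-:7])ccc(-c2cc(F)cc(c2)C#N)c3)CCCC1.[CH3:5][Br:9]>>C(c1cc(cc(c1)-c1ccc2c(c1)n([c:8]([O:7][CH3:5])n2)C1CCCCC1)F)#N.[Br-:9]`. The drawing shows a substitution of halide by an aryloxide. Reading the drawing, we see O7 carrying the negative charge among the reactants and C5 as a methyl carbon bonded to Br9. O7-C5 forms and C5-Br9 breaks. In the product O7 is bonded to C8 and C5, and Br9 is a bromide anion.

The forecaster reasoned that the charge on O7 should be shared with the ring nitrogen through C8. It reasoned that the fused ring and the aryl group with its cyano and fluoro substituents should spread that charge further. The forecaster judged O7 a considerably weaker nucleophile than a simple alkoxide. It judged O7 closer to a phenoxide or a carboxylate. The forecaster thought that attack through oxygen should also give up some amide-like stabilization. It expected a barrier well above that of a hard alkoxide. The forecaster expected a fairly central transition state for such a moderately stabilized nucleophile. It expected a stretched C5-Br9 there. It expected O7-C5 to be somewhat tighter than with a very strong anion.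

Now we turn to the calculation. Behind both geometries and energies stands OrbMol v2, which is a neural network potential. Counting starts at the partners' complex, in gas-phase electronic energy, unless noted.

How high is the saddle point? The calculation finds a 16.8 kcal/mol barrier. The blind guess of 14.5 kcal/mol for the barrier lies 2.3 kcal/mol under the calculated value. One initial conformer underlies the barrier.

Next we look at the electrons. The charges and the Wiberg bond orders stem from GFN2-xTB. The substrate has given up charge at the saddle point, and the bromomethane has taken up charge at the transition state. On the board we write O7-C5 with a bond order of 0.34 in the transition structure beside C5-Br9 with a bond order of 0.56, and with them C8-O7 with a bond order of 1.37.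

Then come the lengths, one bond at a time. For the new bond we note O7-C5 at 1.44 Å at the path's product end and an O7-C5 distance of 1.98 Å at the saddle. The forecast of 2.00 Å for O7-C5 is 0.02 Å longer than the calculated value. The bond to bromine has C5-Br9 measuring 1.96 Å in the path's first minimum and a C5-Br9 distance of 2.43 Å in the transition state. The forecast of 2.30 Å for C5-Br9 is 0.13 Å shorter than the calculated value. The potential mimics ωB97M-V/def2-TZVPD.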